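`Cl[C:2]1=[CH:1][CH:9]=[CH:6]CC1.O=[N+]([O-])[C:4]#[C:5]C(F)(F)F>>O=[N+]([O-])[C:4]1=[C:5](C(F)(F)F)[C@H:6]2CC[C@:2]1(Cl)[CH:1]=[CH:9]2`

`N#C[C:2]1=[CH:1][CH:9]=[CH:6]CC1.O=[N+]([O-])[C:4]#[C:5]C(F)(F)F>>N#C[C@:2]12CC[C@H:6]([CH:9]=[CH:1]1)[C:5](C(F)(F)F)=[C:4]2[N+](=O)[O-]`

The pair shown is made of two reactions of a single class: each time, from left to right as drawn, a Diels-Alder reaction with an alkyne as the dienophile.

Same in both reactions: the alkyne on the left-hand side, with its triple bond between C4 and C5, C4 carrying the nitro group and C5 the trifluoromethyl group. Beside it on the left stands a six-membered ring with two double bonds, C2-C1 and C9-C6, joined by the single bond C1-C9; two methylene carbons close the ring from C6 back to C2. On the right-hand side stands one bicyclic molecule with C2 and C6 as its bridgeheads. Three two-carbon bridges link them: C1-C9, C4-C5 and the two methylene carbons.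

Note for later, the bond changes, same for both: C2-C4 forms and C6-C5 forms, and these two new bonds join the partners. C2-C1 drops to a single bond. C9-C6 drops to a single bond. C1-C9 rises to a double bond. C4-C5 is triple on the left and double on the right. No pair of atoms loses its bond outright.

The one changed group: the chloro member has a chlorine atom on C2, the cyano member a cyano group on C2. On each side, the varied group sits directly on an atom whose bonds change. On the left, C2 is a doubly bonded ring carbon at one end of the diene unit. On the right, it is a bridgehead, bonded to C1, C4 and a methylene carbon besides the group, with the nitro-bearing C4 as its neighbour.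

For both members the reaction energy is taken between the separate, relaxed molecules of the two sides, right-hand side less left-hand side; reaction energies are ranked with their signs, the more negative being the lower, and not ranked at 1.0 kcal/mol or less apart; only the level changes; the reaction energies stay electronic and in the gas phase; at neither level is a structure relaxed again: reactants and products stand as optimised at B3LYP-D3(BJ)/def2-SVP.

At M06-2X/def2-TZVP, -66.0 kcal/mol is computed as the reaction energy of the chloro member, -61.9 kcal/mol as that of the cyano member, so that the chloro member lies 4.1 kcal/mol lower.

The chloro member's reaction energy at ωB97M-V/def2-TZVP amounts to -70.6 kcal/mol, the cyano member's to -66.4 kcal/mol; the difference comes to 4.2 kcal/mol, and the lower value belongs to the chloro member.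

Run the cyano member's reaction forwards and the chloro member's backwards, on paper: the energy of that exchange is the cyano member's reaction energy less the chloro member's.

On going from M06-2X/def2-TZVP to ωB97M-V/def2-TZVP the reaction energy of the chloro member shifts by -4.6 kcal/mol, the one of the cyano member by -4.5 kcal/mol; the difference was +4.1 kcal/mol and becomes +4.2 kcal/mol: a change of 0.1 kcal/mol.

Within the class (112 counted pairs from 157 reactions), a pair's difference changes by a median of 0.2 kcal/mol, against 3.9 kcal/mol for a reaction energy alone, both as sizes; in eight pairs out of ten the change is 0.5 kcal/mol or less; a lower member is named at M06-2X/def2-TZVP in 89 pairs; at ωB97M-V/def2-TZVP that member stays lower in 83, gives way in none, and the call is too close in 6; this pair is one of the pairs counted for the class.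

Given a further pair from this class, carry the difference at M06-2X/def2-TZVP over unchanged; eight times out of ten the difference at ωB97M-V/def2-TZVP lies within 0.5 kcal/mol of that; the lower member stays the lower in 83 of 89 pairs that can be ranked; single reaction energies are shifted at least twice as much, 3.9 kcal/mol against 0.2 kcal/mol in the median; what is measured is the change of level, not the error of either level.

The rule, applied to this pair, misses by 0.1 kcal/mol, within the 0.5 kcal/mol allowed; at M06-2X/def2-TZVP as at ωB97M-V/def2-TZVP, the lower reaction energy belongs to the chloro member.

How often such an estimate holds was counted on some computed cases of the class; for further cases it may hold less often.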